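The forecaster thought first of a saturated carbon handed from one carbon centre to another, and it judged that such a transfer should be hard. The reactants are `C[C:8](C)=[NH:2]` and `C[CH2:7][C:4](N)(O)[OH:3]`; the products are `C[C:8](C)([NH2:2])[CH2:7]C` and `N[C:4](O)=[O:3]`.

What has to change between the two sides? C8-C7 forms and N2-H3 forms. C7-C4 breaks and H3-O3 breaks. The reacting atoms make a ring of six atoms at the saddle point.

What did the forecaster make of the carbon transfer? The forecaster reasoned that C7 would have to take on a strongly distorted, carbanion-like arrangement. It reasoned that no neighbouring group would stabilise that carbon. The forecaster expected the barrier to be high for that reason. The forecaster thought that contact between the two reactants would take only a small amount off it.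

What was thought to help? The forecaster argued that the amino and hydroxyl groups on C4 should give electron density to the developing carbonyl group. The departing fragment would then be well stabilised, and C7-C4 was expected to be heavily stretched at the saddle point.

And the proton? The forecaster judged the imine nitrogen to be a good base. H3 should then sit largely on N2 at the saddle point, and the N2-H3 distance was expected to be only slightly over that of a normal amine bond.

Where would that place the saddle point? The forecaster pictured the proton as essentially transferred and the carbon as roughly equidistant between C4 and C8. With the moderate release of energy that it assumed, the forecaster concluded that the transition state would be central.

The saddle point and the energies are the RGD1 data set's: electronic energies at B3LYP-D3/TZVP in the gas phase, each side as the set optimised it, each molecule on its own. The set assigned the saddle point to this reaction with a trained classifier and reports no path followed from it at a DFT level. Bond orders (Wiberg, IAO basis) and IAO charges are ours, at B3LYP-D3(BJ)/def2-SVP on the set's geometries.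

How does the proton sit in the optimised saddle point? The geometry has N2-H3 at 1.05 Å at the transition state and H3-O3 at 1.61 Å. On the new bond to nitrogen, the forecast of 1.06 Å for N2-H3 is 0.01 Å longer than the calculated value and counts as a hit.

How long are the two carbon-carbon distances? The same structure shows C7-C4 at 2.26 Å and C8-C7 at 2.62 Å. C7 thus sits nearer to C4 than to C8, whereas the forecaster had pictured it as roughly equidistant. The forecast of 2.35 Å for C7-C4 is 0.09 Å longer than the calculated value and counts as a hit.

How far has each bond come by its bond order? For the proton pair, N2-H3 stands at 80% of its change in bond order, and H3-O3 stands at 84% of its change in bond order. For the carbon pair, C7-C4 stands at 62% of its change in bond order, and C8-C7 stands at 27% of its change in bond order. Within the carbon pair, at the transition state, C7-C4 is further along than C8-C7. Between the two forming bonds, the bond order of C8-C7 at the transition state, 0.26, is smaller than that of N2-H3, 0.75.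

What of the two bonds that only change their order? The analysis assigns a C4-O3 bond order of 1.47 at the transition state and a C8-N2 bond order of 1.48.

What does this give for the whole ring? Over the four bonds, on average the four forming and breaking bonds stand at 63% of their change in bond order, and the calculation adds a synchronicity of 0.80 at the transition state. As to the position of the saddle point, the blind forecast that the transition state would be central does not hold: the transition state is late.

How do the two sides stand in energy? The computed energies yield a reaction energy that comes to -18.3 kcal/mol. The back reaction meets a reverse barrier of 69.2 kcal/mol above the separate products.

How high is the climb in the forward direction? The calculation finds a 50.9 kcal/mol barrier above the separate reactants. Regarding that height, the blind forecast of 65.0 kcal/mol for the barrier lies 14.1 kcal/mol over the calculated value.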